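I begin with what is drawn. There are two molecules. One is `CC(=C=O)CO`, and with labels it reads `C[C:7](=[C:9]=O)[CH2:4]O`. I read it atom by atom. C7 sits in the middle and carries a methyl group. C7 is double-bonded to C9, and C9 is double-bonded to an oxygen. Two cumulated double bonds: a ketene unit. C7 is also single-bonded to C4. C4 carries a hydroxyl group and two hydrogens, and I call one of them H4. The partner is `N=C=O`, with labels `O=[C:8]=[NH:3]`. It is isocyanic acid. C8 stands between an oxygen and N3, double-bonded to each, and N3 carries one hydrogen.

What does the opening step change? In step 1 C9-C8 and N3-H4 form and C4-H4 breaks. I trace the atoms involved: C9, C8, N3, H4, C4, C7, and round to C9. At the saddle point the reacting atoms form a ring of six atoms. Three further bonds lie on that ring. C9-C7 drops to a single bond. C7-C4 rises to a double bond. C8-N3 drops to a single bond.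

That gives one molecule, `C/C(=C\O)C(=O)C(N)=O`, with labels `C/[C:7]([C:9](=O)[C:8](=O)[NH2:3])=[CH:4]\O`. I check it against the changes. C9 is a ketone carbon in this product, bonded to C7 on one side and to C8 on the other. C8 is an amide carbon. N3 carries two hydrogens, the former H4 among them. C4 keeps its hydroxyl group and one hydrogen, and it is double-bonded to C7. Two molecules have become one open-chain molecule. I see no ring in the drawing.

How high is the saddle point of this step? I need the conventions before any number.

The energies are electronic energies, without zero-point or thermal corrections; the level is B3LYP-D3/TZVP, the medium the gas phase; a barrier counts from the side before its step, each molecule optimised on its own. From the RGD1 data set come the energies, at B3LYP-D3/TZVP; from us the bond orders and charges, at B3LYP-D3(BJ)/def2-SVP on its geometries; the set tied each saddle point to its reaction by a trained classifier and reports no path followed from any of them at a DFT level.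

With that said, the calculation finds a barrier of 46.0 kcal/mol for step 1. The product side comes with a reaction energy of -30.9 kcal/mol for step 1.

Next I want the one picture at the saddle point. A word on terms: by bond order is meant the Wiberg bond order in the IAO basis, by charge the IAO charge, at B3LYP-D3(BJ)/def2-SVP on the data set's geometries. How far has each bond come there? The geometry has lengths of 2.00 Å for C9-C8 and 1.41 Å for N3-H4 and 1.29 Å for C4-H4 at the saddle point of step 1. For the two forming bonds I read a bond order of 0.40 for C9-C8 and a bond order of 0.36 for N3-H4. The breaking bond shows a bond order of 0.51 for C4-H4. The three bonds that change their order show a bond order of 1.28 for C9-C7, a bond order of 1.23 for C7-C4 and a bond order of 1.60 for C8-N3.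

The first step is told. I commit to it and turn to the next.

Labels run through the whole chain; which of several like atoms carries a label into the next step is our convention and no finding.

The second step takes `C/[C:7](=[CH:4]\O)[C:9](=O)[C:8]([NH2:3])=O` alone. Which bonds change in it? In step 2 C9-C4 and C8-C7 form and C9-C8 breaks. I follow the labels. In this reactant C9 is bonded to C8 and to C7. In the product C8 is bonded to C7 and not to C9. The amide group has changed its neighbour. C9-C4 forms, and C7 is bonded to both of these atoms. A ring closes. C7-C4 drops to a single bond. At the saddle point the reacting atoms form a ring of four atoms: C9, C4, C7 and C8.

The product is `C[C@]1(C(N)=O)C(=O)[C@@H]1O`, with labels `C[C@:7]1([C:8](=O)[NH2:3])[C:9](=O)[C@@H:4]1O`. It has a three-membered ring. Its members are C7, C9 and C4. C9 keeps its carbonyl oxygen: a cyclopropanone. C7 carries the methyl group and the amide group. C4 carries the hydroxyl group and one hydrogen. C7 and C4 are both drawn as stereocentres.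

From the first structure to the last, by the labels: N3-H4, C9-C4 and C8-C7 are there at the end and were not at the start; C4-H4 was there at the start and is not at the end; C9-C8 forms and breaks again on the way.

How high is this step? The computed answer is a barrier of 91.0 kcal/mol for step 2. Between its two sides I find a reaction energy of 36.6 kcal/mol for step 2. For the back reaction there is a reverse barrier of 54.4 kcal/mol for step 2. And what does its saddle point look like? It has lengths of 1.68 Å for C9-C4 and 2.30 Å for C8-C7 and 2.05 Å for C9-C8 at the saddle point of step 2. The two forming bonds stand at a bond order of 0.66 for C9-C4 and a bond order of 0.25 for C8-C7. The breaking bond shows a bond order of 0.31 for C9-C8, and beside it stands a bond order of 1.07 for C7-C4.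

Both steps are told. What do the energies look like when I lay the two steps end to end?

Each step is an entry of its own in the data set; we have joined them: one entry's product is the next entry's reactant, and its energies in the two entries agree within 0.05 kcal/mol. Whether a molecule would take this road, the numbers do not say.

I stand at the middle molecule and look both ways: from the product of step 1 it is 76.9 kcal/mol back over step 1's saddle point and 91.0 kcal/mol on over step 2's: the way back is the lower one. Next the bookkeeping for the second saddle point: the saddle point of step 2 lies 60.1 kcal/mol above the starting molecules: the product of step 1 lies 30.9 kcal/mol below the starting molecules, and step 2's barrier of 91.0 kcal/mol comes on top of that. On the two steps set side by side: the largest barrier, 91.0 kcal/mol, is step 2's, and no rise to a later saddle point is larger: judged by electronic energy, step 2 is the slowest step of this chain. On the last structure: this chain ends 5.7 kcal/mol above the starting molecules. And for the crest of this road: the highest point of this chain is the saddle point of step 2, 60.1 kcal/mol above the starting molecules.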